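In the step `C[C@@H:1]1[CH:7]=[C:4](Br)[CH2:3][N:9]=[N:6]1>>C/[CH:1]=[CH:7]/[C:4](Br)=[CH2:3].[N:9]#[N:6]`, a methyl group and one hydrogen sit on C1, a bromine sits on C4, and two hydrogens sit on C3. C7 carries one hydrogen and stands between C1 and C4. N6 and N9 carry no group at all: each is bonded only to its ring neighbours. The reactant `C[C@@H:1]1[CH:7]=[C:4](Br)[CH2:3][N:9]=[N:6]1` is a six-membered ring of four carbons and two adjacent nitrogens. It holds two double bonds, C7-C4 between carbons and N9-N6 between nitrogens. C1 and C3 link these two units: each is bonded to one nitrogen and to one carbon of the C7-C4 double bond. The two links differ. C1 bears the methyl group and C3 bears none, while the bromine on C4 stands directly next to C3 and is separated from C1 by C7.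

The products are the diene `[CH2:3]=[C:4](Br)/[CH:7]=[CH:1]/C` and dinitrogen, `[N:9]#[N:6]`. The two nitrogens leave as one molecule, and the four ring carbons remain as an open chain running C1, C7, C4, C3. C1-N6 breaks and C3-N9 breaks in the same step, and every bond of the products joins atoms already joined in the reactant. C1-C7 rises to a double bond, and so does C4-C3, which places a double bond at each end of the chain. C7-C4 drops to a single bond. N9-N6 rises to a triple bond. No hydrogen changes its atom; the methyl group stays on C1 and the bromine stays on C4. The stereocentre at C1 disappears, and the new double bond at C1 is drawn trans, with the methyl group and C4 across it. Every species as drawn is neutral, with no formal charge on any atom. What remains is the height of the barrier to this step.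

No structure was relaxed in a solvent: each number there rests on single points at the gas-phase geometries and is set against the gas phase; energies are electronic, at B3LYP-D3(BJ)/def2-SVP, the barrier counted from the minimum at the reactant end of the path; 0.5 kcal/mol or less counts as about the same. The calculation finds a barrier of 8.8 kcal/mol in the gas phase. The conductor-like model raises the barrier by 1.5 kcal/mol in acetonitrile and raises it by 0.8 kcal/mol in toluene. SMD raises the barrier by 2.1 kcal/mol in acetonitrile and raises it by 1.2 kcal/mol in toluene. Between the conductor-like model and SMD the barrier differs most for acetonitrile: by 0.6 kcal/mol, SMD's being the higher. By charge is meant the IAO charge. The labelled atoms are, as drawn, the ring carbons C1, C7, C4 and C3 and the ring nitrogens N6 and N9: C1-N6 breaks, C3-N9 breaks, C1-C7 rises to a double bond, C4-C3 rises to a double bond, N9-N6 rises to a triple bond, and C7-C4 drops to a single bond. At the transition state the labelled atoms bear about as much charge, signs aside, as at the reactant end of the path: within 0.10 e. Take the 8,461 steps computed alike whose labelled atoms bear about as much charge, signs aside, at the transition state, within 0.10 e: in every 100 of them acetonitrile in the conductor-like model lowers the barrier in 54, leaves it about the same in 33 and raises it in 13; this step is among the 13 with the higher barrier; in SMD acetonitrile raises this step's barrier.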